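`O=[C:8]=[CH:3]Cl.C1CO[CH:4]=[CH:1]C1`

The bonds that have to be made and broken sit at four labelled carbons, C1, C3, C4 and C8, in `O=[C:8]=[CH:3]Cl.C1CO[CH:4]=[CH:1]C1>>O=[C:8]1[C@@H:3](Cl)[C@@H:4]2OCCC[C@H:1]12`.

The step drawn here, read from left to right, is a [2+2] cycloaddition of a ketene with an alkene to a cyclobutanone.

The ketene partner, `O=[C:8]=[CH:3]Cl`, is chloroketene. C8 carries a double bond to oxygen and a double bond to C3, and nothing else. C3 carries one hydrogen and the chlorine. The alkene partner, `[CH:1]1=[CH:4]OCCC1`, is a dihydropyran: a six-membered ring of five carbons and one oxygen, with a double bond between C1 and C4. C4 bears one hydrogen and is bonded to the ring oxygen. C1 bears one hydrogen and is bonded to a ring methylene. The remaining two methylene groups complete the ring back to the oxygen.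

Two bonds form. C3-C4 joins the chlorine-bearing carbon of the ketene to the oxygen-bearing carbon of the alkene. C8-C1 joins the middle carbon of the ketene to the remaining alkene carbon. No bond breaks. C3-C8 drops to a single bond, and C1-C4 drops to a single bond. The double bond from C8 to oxygen stays as drawn.

What is new in `O=[C:8]1[C@@H:3](Cl)[C@@H:4]2OCCC[C@H:1]12` is a four-membered ring of C8, C3, C4 and C1, fused along C1-C4 to the six-membered ring of the dihydropyran. C8 is now a ketone carbon, C3 bears chlorine and hydrogen, and C4 and C1 each keep their hydrogen. The product is drawn with a defined configuration at C3, C4 and C1.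

Gas phase, electronic energies, barriers from the separated molecules; the geometries come from B3LYP-D3(BJ)/def2-SVP. At B3LYP-D3(BJ)/def2-SVP this step's barrier is 8.1 kcal/mol, at B3LYP-D3(BJ)/def2-TZVP 10.4 kcal/mol: a move by +2.3 kcal/mol. Over 86 steps of the class, computed alike, that change has a median of +2.9 kcal/mol; its middle eight tenths run from +2.0 kcal/mol to +4.0 kcal/mol: this step lies inside that span. A next step of this class computed alike: its barrier at B3LYP-D3(BJ)/def2-SVP plus the class's median, give or take 1.1 kcal/mol, is what to expect at B3LYP-D3(BJ)/def2-TZVP: it held in eight of ten or more of these steps. Held against this step: the sum, 11.0 kcal/mol, lies 0.6 kcal/mol from the barrier at B3LYP-D3(BJ)/def2-TZVP, 10.4 kcal/mol: inside the allowance.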